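A: When this anion comes apart, which bond gives way ahead of the other? The step as drawn is `CN(C)C(=O)c1cc[c:8]2c(c1)[c:4]([C:5](=[O:6])[O-:3])[n:10][o:2]2>>CN(C)C(=O)c1cc[c:8]([O-:2])c([C:4]#[N:10])c1.[C:5](=[O:6])=[O:3]`.
B: Give it a name before we take it apart.
A: As drawn, from left to right, this step is a Kemp decarboxylation, in which a 1,2-benzisoxazole-3-carboxylate loses carbon dioxide as the N-O bond breaks, drawn as one step.
B: What has to change, reading only the drawing?
A: Two bonds break, C5-C4 and N10-O2, and no bond forms. C5 leaves with O3 and O6 as carbon dioxide, and O3-C5 rises to a double bond. C4 and N10 stay on the benzene ring as the cyano group, and C4-N10 rises to a triple bond. O2 stays on C8 and carries the negative charge in the product, whereas O3 carries it in the reactant.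
B: What else sits near the reacting atoms?
A: The reactant has a five-membered ring fused to a benzene ring. The carboxylate hangs on C4, and a dimethylamide group stands on the benzene ring, para to C8.
B: That leaves several open questions. Do the two bonds go in one event, or is there a stop between them? Which one moves ahead? Where does the charge go?
A: Start with the geometry. The optimised reactant has C5-C4 at 1.53 Å at the reactant end of the path and N10-O2 at 1.40 Å. The calculation locates a saddle point with a single imaginary frequency of 401i cm-1, and this structure has C5-C4 at 1.79 Å and N10-O2 at 2.11 Å at the transition state.
B: How far has each bond come by then?
A: Here charges are IAO charges and bond orders are Wiberg bond orders in the IAO basis. C5-C4 has made 44% of its change in bond order at the transition state, and N10-O2 has made 66% of its change in bond order.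
B: Back to the opening question, then: what is the sequence?
A: Along the path C5-C4 lags behind N10-O2.
B: Is there a stop between the two breakings?
A: The path runs in one stage, with a synchronicity of 0.80 at the transition state.
B: Where between reactant and product does the saddle point lie?
A: The transition state is central, and the two breaking bonds have made 55% of their change in bond order on average at the transition state.
B: And the charge: has O2 taken it up at that point?
A: The reactant has a charge of -0.20 e on O2 at the reactant end of the path, and the saddle point has a charge of -0.50 e on O2 at the transition state. On the departing carbon, the reactant has a charge of 0.51 e on C5 at the reactant end of the path, and the saddle point has a charge of 0.58 e on C5 at the transition state.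
B: How high is the pass, then?
A: For what comes now, energies are given in free energy (harmonic, 1 atm) at B3LYP-D3(BJ)/ma-def2-SVP (with p functions on hydrogen) in a conductor-like polarizable continuum model of acetonitrile and a barrier is counted from the minimum at the reactant end of the path, unless something else is named; the geometries were optimised in that medium too. The calculation gives a barrier of 16.3 kcal/mol at B3LYP-D3(BJ)/ma-def2-SVP (with p functions on hydrogen) in a conductor-like polarizable continuum model of acetonitrile, in free energy (harmonic, 1 atm), above the minimum at the reactant end of the path.
B: Where does the step end?
A: The computed step has a -32.7 kcal/mol reaction energy at B3LYP-D3(BJ)/ma-def2-SVP (with p functions on hydrogen) in a conductor-like polarizable continuum model of acetonitrile, in free energy (harmonic, 1 atm), between the minima at the two ends of the path. On the same geometries the more reliable ωB97M-V/def2-TZVP puts this step's barrier 7.6 kcal/mol higher than B3LYP-D3(BJ)/ma-def2-SVP does.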